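In `CC(C)(C)[N:9]=[N+:4]=[N-:3].CC(=O)[C:2]#[CH:1]>>CC(=O)[c:2]1[n:9](C(C)(C)C)[n:4][n:3][cH:1]1`, the tert-butyl group sits on N9, the nitrogen of the azide chain that carries carbon, and the terminal nitrogen N3 is attached to N4 alone. On the alkyne, the acetyl group sits on C2, while C1 carries a hydrogen. As drawn, the azide chain runs N9, N4, N3, with a formal positive charge on N4 and a formal negative charge on N3; the drawn product shows neither charge. Two bonds form, N9-C2 and N3-C1. The chain's two ends thus attach to the two alkyne carbons, and N4 remains between N9 and N3. C2-C1 is drawn as a triple bond in the alkyne and as a ring bond in the product, and N4-N3 also ends up as a ring bond. The ring of the drawn product has five members, three nitrogens and two carbons. The tert-butyl group and the acetyl group stand on neighbouring ring atoms, N9 and C2, and the hydrogen stays on C1. The carbon-oxygen double bond of the acetyl group is drawn alike on both sides.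

As drawn, from left to right, this step is a 1,3-dipolar cycloaddition of an azide to an alkyne.

Two conventions are needed to follow the path. Energies are given in electronic energy at B3LYP-D3(BJ)/def2-SVP in the gas phase and a barrier is counted from the complex of the two partners, unless something else is named. The bond orders are of Wiberg's kind, in the IAO basis and the charges are IAO charges.

The atoms to watch along the path are the two ends of the azide chain, N9 and N3, with the alkyne carbons C2 and C1. 24% into the stretch of the path in which the bonds change, the electronic energy at B3LYP-D3(BJ)/def2-SVP in the gas phase stands at 17.8 kcal/mol above the complex of the two partners; N9-C2 is 2.34 Å long (bond order 0.18), N3-C1 is 2.11 Å long (0.28).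

Where does the transition state lie? 31% of the stretch of the path in which the bonds change lies before the transition state. How high does it stand? The calculation gives a barrier of 18.6 kcal/mol at B3LYP-D3(BJ)/def2-SVP in the gas phase, in electronic energy, above the complex of the two partners. Beside it stands a barrier of 22.4 kcal/mol at ωB97M-V/def2-TZVP//B3LYP-D3(BJ)/def2-SVP in the gas phase, in electronic energy, above the complex of the two partners. And where does the transition state stand when the change in bond order of the forming bonds is the yardstick? The two forming bonds have made 24% of their change in bond order at the transition state, on average: by that measure (under 40% early, over 60% late) it is early; where it lies on the way, in per cent of the stretch, is another measure. The path has a single stage.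

Beyond the saddle point, N9 and N3 are again the atoms to read, each with its alkyne carbon. 51% into the stretch of the path in which the bonds change, the electronic energy at B3LYP-D3(BJ)/def2-SVP in the gas phase stands at 10.9 kcal/mol above the complex of the two partners; N9-C2 is 2.09 Å long (bond order 0.49), N3-C1 is 1.73 Å long (0.74). At 51% of that stretch the path is not yet at its end: the energy there lies 78.7 kcal/mol above the minimum at the product end of the path. The step comes out with a -67.8 kcal/mol reaction energy at B3LYP-D3(BJ)/def2-SVP in the gas phase, in electronic energy, between the minima at the two ends of the path.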